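On seeing `c1([nH]c([C@](OCC(F)(F)F)([O-:9])[NH2+:4]CCC)c(c1C)C(=O)OCC)C(OCc1ccccc1)=O.c1[c:6](=[O:5])[nH:1]ccc1>>[nH]1c(c(c(C(=O)OCC)c1[C@]([OH:9])([NH:4]CCC)OCC(F)(F)F)C)C(=O)OCc1ccccc1.c1cc[n:1][c:6]([OH:5])c1`, the forecaster thought of a charge separation poorly stabilised in the gas phase.

The change drawn is a proton relay via 2-pyridone which converts a zwitterionic tetrahedral adduct into the neutral one. In the reactants N4 carries H4 and the positive charge, O9 carries the negative charge, and N1 of the pyridone carries H1. In the products O9 carries the former H1 and O5 carries the former H4. The bonds O9-H1 and H4-O5 form, and N4-H4 and N1-H1 break.

How high should the barrier be? The forecaster judged O9 a strong base and the proton on N4 acidic. It reasoned that the collapse of the charge separation should release a great deal of energy even after the cost of the pyridone's change of tautomer. It also reasoned that two weak contacts in the reactants should hold the heavy atoms close. Little reorganisation would then be needed, and the barrier should be low.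

Where should the two protons sit at the transition state? The forecaster pictured O9 pulling H1 first. That should leave a ring whose O5 would be a much stronger base. The forecaster reasoned that a step releasing so much energy should have an early transition state, and that H4 should therefore stay closer to N4 while on the move. It argued that a tight contact between N4 and O5 should stretch N4-H4 noticeably and should draw H4-O5 in.

What does the calculation give for the height?

The origin of the energies and geometries is OrbMol v2, a neural network potential. The zero is the minimum at the start of the path, with gas-phase electronic energy; in that minimum the molecules lie together as a single complex. For this step the calculation arrives at a barrier of 4.6 kcal/mol. The blind forecast of 3.0 kcal/mol for the barrier ended up 1.6 kcal/mol too low. The step as drawn also carries a reaction energy of -2.2 kcal/mol between the minima at either end, where the products stay together as one complex. At this level and between these minima, the step releases less energy than the forecaster expected. Only one starting arrangement and conformer of the partners was followed.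

What does the transition state look like? The bond orders are Wiberg values, computed with GFN2-xTB. The two nitrogens carry their protons with N4-H4 at 1.05 Å at the start of the path and N1-H1 measuring 1.05 Å in the path's first minimum. The two oxygens carry them with O9-H1 of length 1.00 Å at the product end and H4-O5 measuring 1.00 Å at the path's end. Around H1 the saddle point shows O9-H1 with a bond order of 0.50 at the saddle and N1-H1 with a bond order of 0.36. Around H4 it shows N4-H4 with a bond order of 0.65 and H4-O5 with a bond order of 0.23. In the pyridone the calculation places O5-C6 with a bond order of 1.39.

And the lengths around each proton? On the two nitrogens, N4-H4 at the transition state, 1.12 Å, is shorter than N1-H1, 1.35 Å. The blind guess of 1.17 Å for N4-H4 in the transition state ended up 0.05 Å too long. On the two oxygens, O9-H1 in the transition structure, 1.15 Å, is shorter than H4-O5, 1.43 Å. The blind guess of 1.40 Å for H4-O5 at the saddle lay 0.03 Å too short. The potential imitates ωB97M-V/def2-TZVPD. To agree with DFT on similar steps, the energy of the saddle point was lowered by three tenths of a kcal/mol. Zero-point energy is left out of the electronic energies, while a hydrogen moves in this step. A hydrogen bond that is not drawn joins a hydrogen on nitrogen of the substrate to a carbonyl oxygen of the substrate at the start and at the saddle point.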